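The bonds to be made and broken in `O=[N+]([O-])[C:7]1=[CH:6][C@H:1](c2ccccc2)[S:8](=O)(=O)[CH2:9]1>>O=[N+]([O-])[C:7](/[CH:6]=[CH:1]\c1ccccc1)=[CH2:9].O=[S:8]=O` are C1-S8 and C9-S8, which break; no pair of atoms that starts apart ends up bonded. As drawn, from left to right, this step is a cheletropic loss of sulfur dioxide from a 3-sulfolene to a diene.

What is the starting molecule? It is a five-membered ring of four carbons and one sulfur, closed in the order C1, C6, C7, C9, S8. S8 carries two oxygens, each by a double bond, and has C1 and C9 as its ring neighbours.

What sits at the carbons bonded to sulfur? C1 is a stereocentre: it bears a phenyl group and one hydrogen besides its two ring bonds. C9 is a methylene carbon with two hydrogens.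

What sits at the other two ring carbons? The nitro group stands on C7, the ring carbon bonded to C9. C6 has one hydrogen and is the double-bond partner of C7.

What becomes of the carbon skeleton? C6-C7 drops to a single bond. C1-C6 rises to a double bond, and C7-C9 rises to a double bond.

What are the two products? S8 departs with its two oxygens as the small molecule `O=S=O`. The carbon part is the open chain `[CH2:9]=[C:7](/[CH:6]=[CH:1]\c1ccccc1)[N+](=O)[O-]`, in which the phenyl group and C7 stand cis across C1-C6, and C1 is a stereocentre no longer.

A barrier is counted from the reactant at its lowest located minimum; no structure was relaxed in a solvent model: each such model acts on the gas-phase geometries as they are; one level serves throughout, B3LYP-D3(BJ)/def2-SVP, and the energies are electronic.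

This step's barrier stands at 17.5 kcal/mol in the gas phase and at 18.6 kcal/mol in a conductor-like polarizable continuum model of toluene: the change of medium shifts the barrier by +1.1 kcal/mol.

In the class as counted, 494 steps, eight of ten shifts lie from +0.1 kcal/mol to +1.2 kcal/mol, around a median of +0.7 kcal/mol; this step belongs to those counted and lies within that span.

If a further step of this class is in question, the class's rule gives that step's barrier in the conductor-like model of toluene as the one in the gas phase plus 0.7 kcal/mol; the margin that goes with the estimate is 0.6 kcal/mol, the farthest that the span runs from its median; such a margin leaves the continuum model's own error aside; with 0.6 kcal/mol of margin on 0.7 kcal/mol, eight cases of ten share the sign of the shift, while its size runs from +0.1 kcal/mol to +1.2 kcal/mol.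

Carried out on this step, the rule gives 17.5 kcal/mol plus 0.7 kcal/mol, that is 18.2 kcal/mol, and the calculation in the conductor-like model of toluene has 18.6 kcal/mol, a distance of 0.4 kcal/mol, inside the margin; had nothing been added, 1.1 kcal/mol would lie between the two. With the geometries unchanged, a better level, ωB97M-V/def2-TZVP, gives this step a gas-phase barrier of 32.9 kcal/mol.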